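Which groups sit on or next to the reacting atoms in `C/C(Br)=[C:6]1/[CH2:5][C:9](=O)[O:3]1>>CC(Br)=[C:6]=[O:3].O=[C:9]=[CH2:5]`?

The step drawn here, read from left to right, is a [2+2] cycloreversion of a 4-alkylidene beta-lactone to two ketenes.

The reactant `C/C(Br)=[C:6]1/[CH2:5][C:9](=O)[O:3]1` is one molecule with a four-membered ring. Within that ring, C9 bears the carbonyl oxygen and C5 is a methylene group. C6 bears a double bond to an exocyclic carbon that carries bromine and a methyl group. O3 is the ring oxygen, and it links C6 to C9.

What stands on the product side? There are two molecules. The ketene `CC(Br)=[C:6]=[O:3]` holds C6 and O3, with bromine and the methyl group on the carbon next to C6. The unsubstituted ketene `O=[C:9]=[CH2:5]` holds C5 and C9.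

Which bonds are gone? C5-C6 breaks, and C9-O3 breaks.

Which bonds are new on the product side? No bond joins atoms that were unbonded in the reactant. C5-C9 rises to a double bond, and O3-C6 rises to a double bond.

In this class one molecule becomes two; for both reaction energies the reactant side's energy is taken off the product side's: a difference between the separate, relaxed molecules of the two sides; energies, geometries and harmonic frequencies alike come from B3LYP-D3(BJ)/def2-SVP, gas phase; 298.15 K, every species an ideal gas at 1 atm. This step's reaction energy is 33.7 kcal/mol in electronic energy and 16.7 kcal/mol in free energy: a correction of -17.0 kcal/mol. By itself the entropy term is -13.6 kcal/mol: each of the two products has translation and rotation of its own, where the one reactant had a single share; zero-point energy and thermal enthalpy make up the other -3.4 kcal/mol of the correction. Class aside, over 8,144 computed steps in which one molecule becomes two, none larger than 24 non-hydrogen atoms, the median correction is -15.1 kcal/mol, four in five from -17.1 kcal/mol to -13.3 kcal/mol; for a similar step of a class not counted here: take 15.1 kcal/mol off its electronic reaction energy; margin 2.0 kcal/mol. That margin comes from the steps counted, most of which lose a small molecule, and does not hold for every class: many steps that split a molecule take off about 18 kcal/mol. For the 54 steps counted in this class alone the correction has a median of -17.2 kcal/mol and spans -17.7 kcal/mol to -16.9 kcal/mol in four cases of five; this step's own correction lies inside that range. Knowing the class sharpens the estimate: take 17.2 kcal/mol off the electronic reaction energy of a further step to reach the one in free energy, margin 0.5 kcal/mol, that range's farthest reach from its median; a margin here is on the correction alone, not on the reaction energy's own accuracy. Here the rule by the count of molecules yields 18.6 kcal/mol and the calculation 16.7 kcal/mol: a gap of 1.9 kcal/mol, inside that rule's margin of 2.0 kcal/mol. With the class known, 33.7 kcal/mol less 17.2 kcal/mol comes to 16.5 kcal/mol, which leaves 0.2 kcal/mol to the computed 16.7 kcal/mol, inside the class's margin of 0.5 kcal/mol; of the two the class's rule lands nearer.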